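The azide `CS(=O)(=O)[N:6]=[N+:3]=[N-:9]` and the alkyne `CC(C)[C:7]#[CH:4]` can join in two ways, and the two paths differ only in which end of the azide meets which end of the alkyne. In the azide, N6 carries the methylsulfonyl group, N3 stands in the middle of the chain and N9 is the unsubstituted terminal nitrogen. In the alkyne, C7 carries the isopropyl group and C4 carries the hydrogen. Each product holds a ring of five atoms, three of them nitrogen and two of them carbon.

The substituted carbon at terminal nitrogen path is drawn as `CS(=O)(=O)[N:6]=[N+:3]=[N-:9].CC(C)[C:7]#[CH:4]>>CC(C)[c:7]1[n:9][n:3][n:6](S(C)(=O)=O)[cH:4]1`. Here N6-C4 and N9-C7 form, and the two substituents end up on ring atoms linked through C4. The substituted carbon at substituted nitrogen path is drawn as `CS(=O)(=O)[N:6]=[N+:3]=[N-:9].CC(C)[C:7]#[CH:4]>>CC(C)[c:7]1[n:6](S(C)(=O)=O)[n:3][n:9][cH:4]1`. Here N6-C7 and N9-C4 form, and the two substituents end up on ring atoms bonded to each other. In both products C4 and C7 stay bonded to each other, and N3 stays bonded to N6 and N9. The same four atoms make the new bonds; the pairing is what differs.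

In what comes, by bond order is meant the Wiberg bond order in the IAO basis, at B3LYP-D3(BJ)/def2-SVP. How far have the new bonds come at each transition state, how high is each barrier, and what separates the two transition states?

Start with the pairing that joins N6 to the hydrogen-bearing carbon. N6-C4 stands at 22% of its change in bond order at the transition state of the substituted carbon at terminal nitrogen path, and N9-C7 stands at 23% of its change in bond order. For this pair of bonds, the two forming bonds have made 22% of their change in bond order on average.

The other pairing joins N6 to the carbon that bears the isopropyl group. At its transition state the reacting atoms form a ring of five atoms. N6-C7 stands at 18% of its change in bond order at the transition state of the substituted carbon at substituted nitrogen path, and N9-C4 stands at 25% of its change in bond order. For this pair of bonds, the two forming bonds have made 21% of their change in bond order on average.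

Now the heights of the two saddle points. Energies are given in electronic energy at ωB97M-V/def2-TZVP//B3LYP-D3(BJ)/def2-SVP in the gas phase and a barrier is counted from the separated molecules, unless something else is named. Going from the substituted carbon at substituted nitrogen path to the substituted carbon at terminal nitrogen path raises the barrier in electronic energy above the separated molecules at ωB97M-V/def2-TZVP//B3LYP-D3(BJ)/def2-SVP in the gas phase by 1.8 kcal/mol, from 17.6 kcal/mol to 19.4 kcal/mol. For the two pairings, the substituted carbon at substituted nitrogen path is favoured over the substituted carbon at terminal nitrogen path, of the paths computed.

Do the two products differ in energy? The reaction energy in electronic energy between the separate, relaxed molecules of the two sides at ωB97M-V/def2-TZVP//B3LYP-D3(BJ)/def2-SVP in the gas phase on the substituted carbon at substituted nitrogen path, -66.3 kcal/mol, and that on the substituted carbon at terminal nitrogen path, -66.7 kcal/mol, are about the same.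

Do the two transition states differ in how far the new bonds have come? The mean share of their change in bond order that the two forming bonds have made at the transition state of the substituted carbon at substituted nitrogen path, 21%, and that at the transition state of the substituted carbon at terminal nitrogen path, 22%, are about the same. And where on the path do they stand? The transition state is early in both paths.

How evenly do the two new bonds grow in each structure? The synchronicity at the transition state of the substituted carbon at substituted nitrogen path, 0.82, is smaller than that at the transition state of the substituted carbon at terminal nitrogen path, 0.99. Asked bond by bond, at the transition state of the substituted carbon at terminal nitrogen path, N9-C7 and N6-C4 are about equally far along.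

A second comparison of the barriers comes from the method that optimised the geometries, and the reader may set it beside the gap given above: the barrier in electronic energy above the separated molecules at B3LYP-D3(BJ)/def2-SVP in the gas phase on the substituted carbon at substituted nitrogen path, 10.7 kcal/mol, is lower than that on the substituted carbon at terminal nitrogen path, 13.5 kcal/mol.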